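`FC(F)(F)c1cccc(-c2cc[c:8]([N+:5]#[C-:4])cc2)c1`

At the reactant end of the path, the molecule consists of two benzene rings joined by a single bond. One ring carries a trifluoromethyl group, meta to the link between the rings. On the other ring, the atom C8 lies para to that link and bears N5. N5 is bonded in turn to the terminal carbon C4, by a triple bond as drawn, and the formal charges are plus on N5 and minus on C4. The chain leaving the ring thus runs from C8 through nitrogen to carbon.

What does the drawing ask of these atoms? The reaction as drawn is `FC(F)(F)c1cccc(-c2cc[c:8]([N+:5]#[C-:4])cc2)c1>>FC(F)(F)c1cccc(-c2cc[c:8]([C:4]#[N:5])cc2)c1`. The step drawn here, read from left to right, is a rearrangement of an isocyanide to a nitrile. On the right-hand side, C8 is bonded to C4, N5 is the terminal atom, and the formal charges are gone. One bond forms, C8-C4, and one breaks, C8-N5. N5 and C4 are joined by a triple bond on both sides, and the trifluoromethyl group, both rings and the link between them are drawn the same on both sides. The changes drawn are all at C8, C4 and N5.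

How do these three atoms stand in the stretch of the path where the two bonds change? Two yardsticks serve for each bond, its length and its bond order. The bond orders are of Wiberg's kind, in the IAO basis. The energy is the third thing to follow at each point. What follows is electronic energy at B3LYP-D3(BJ)/def2-SVP in the gas phase wherever nothing else is named, with each barrier counted from the minimum at the reactant end of the path. The atom to watch is C8, with its contacts to C4 and N5. 49% into the stretch of the path in which the bonds change, the electronic energy at B3LYP-D3(BJ)/def2-SVP in the gas phase stands at 39.9 kcal/mol above the minimum at the reactant end of the path; C8-C4 is 1.74 Å long (bond order 0.49), C8-N5 is 1.62 Å long (0.65).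

Where along this stretch does the transition state lie, and what does it cost to reach it? The transition state lies at 63% of the stretch of the path in which the bonds change, and judged by how far the bond changes have come, the transition state is late. The climb comes out as a barrier in electronic energy above the minimum at the reactant end of the path at B3LYP-D3(BJ)/def2-SVP in the gas phase that comes to 42.0 kcal/mol. Beside it stands a barrier in electronic energy above the minimum at the reactant end of the path at ωB97M-V/def2-TZVP//B3LYP-D3(BJ)/def2-SVP in the gas phase that comes to 37.2 kcal/mol.

How many stages does the path run through? The path has a single stage.

Where on the stretch does each of the two bonds reach the middle of its change? C8-C4 reaches half of its change at 53% of the stretch of the path in which the bonds change. For the bond that breaks, C8-N5 reaches half of its change at 57% of that stretch.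

What remains of the contact to N5 further along, and what has become of the contact to C4? The same two contacts from C8 are what to look at next. 98% into the stretch of the path in which the bonds change, the electronic energy at B3LYP-D3(BJ)/def2-SVP in the gas phase stands at 22.2 kcal/mol above the minimum at the reactant end of the path; C8-C4 is 1.48 Å long (bond order 0.99), C8-N5 is 2.20 Å long (0.05). At 98% of that stretch the path is not yet at its end: the energy there lies 41.5 kcal/mol above the minimum at the product end of the path. The step has a -19.3 kcal/mol reaction energy in electronic energy between the minima at the two ends of the path at B3LYP-D3(BJ)/def2-SVP in the gas phase.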